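Which bonds have to be made and which broken between the labelled atoms of `[F:4][C:2][F:5].COc1ccccc1C(C)(C)[C:3]#[CH:6]>>COc1ccccc1C(C)(C)[C:3]1=[CH:6][C@:2]1([F:4])[F:5]`?

The step drawn here, read from left to right, is an addition of a singlet carbene to an alkyne (a cyclopropene forms).

Two bonds form, C2-C6 and C2-C3, and both start from C2. No bond is drawn as breaking. C6-C3, a triple bond in the alkyne, is drawn as a double bond in the product.

What does C2 carry? In difluorocarbene, C2 is bonded to F4 and F5 and to nothing else; it has no hydrogen, and no charge is drawn on it.

Which carbons receive it? C3 and C6 are the two ends of the alkyne. C6 is the terminal carbon and carries one hydrogen. C3 is bonded to a carbon that bears two methyl groups and a benzene ring. That ring has a methoxy group on the ring carbon next to the point of attachment.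

What does the product look like? C2, C3 and C6 make up a three-membered ring. C2 has four single bonds there, two to carbon and two to fluorine.

Every structure stays as optimised in the gas phase; a solvent model changes the energy alone; the barriers told here are electronic energies, all at B3LYP-D3(BJ)/def2-SVP; every barrier is taken from the separated molecules. This step's barrier stands at 4.0 kcal/mol in the gas phase and at 4.7 kcal/mol in a conductor-like polarizable continuum model of acetonitrile, a shift of +0.7 kcal/mol with the change of medium. In the class as counted, 101 steps, the median of the shifts is +1.3 kcal/mol, and +0.9 kcal/mol to +1.7 kcal/mol is the span of eight in ten; this step belongs to those counted and lies below that span. Should a further step of the class come up, the barrier in the conductor-like model of acetonitrile is estimated as the one in the gas phase plus 1.3 kcal/mol, in most cases within 0.4 kcal/mol, the span's greatest distance from the median; the margin is on the shift alone, not on how true the continuum model is. This step's barrier by the rule is 4.0 kcal/mol plus 1.3 kcal/mol, which is 5.3 kcal/mol; the calculation in the conductor-like model of acetonitrile gives 4.7 kcal/mol, a distance of 0.6 kcal/mol, outside the margin; the barrier in the gas phase, left as it is, lies 0.7 kcal/mol from the value computed in the conductor-like model of acetonitrile.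

How often such an estimate holds was counted on some computed cases of the class; for further cases it may hold less often.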